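How does the step `CC(=O)c1ccc[c:1]([O:4]/[C:2](C)=[N:9]/C)c1>>CC(=O)c1ccc[c:1]([N:9](C)[C:2](C)=[O:4])c1` run along its path, bond by bond, and what does it cost?

C1 is a ring carbon, and the acetyl group stands meta to it. In the reactant O4 joins C1 to C2. C2 carries a methyl group and is drawn double to N9, which carries a methyl group of its own. In the product N9 is bonded to C1, to C2 and to its methyl group, and C2 is drawn double to O4. So C1-N9 forms and C1-O4 breaks, while O4-C2 rises to a double bond and C2-N9 drops to a single bond.

As drawn, from left to right, this step is a Chapman rearrangement.

The forecaster reasoned that N9 would attack C1 and that C1-O4 would be released in the same event. It argued that N9 would have to reach C1 at a very acute angle. The forecaster assumed that the ring would have to take on anionic character at C1. It thought that the acetyl group would help only a little. The forecaster judged that these demands would set the height of the barrier. It reasoned that the new bond to N9 would have to develop before the ring could expel O4, so that C1-N9 would change before C1-O4. The forecaster expected the carbonyl to give a strongly downhill step that would pull the transition state towards the reactant end. It argued that the need for a bond to N9 would push the other way, and it concluded that the transition state would be central. The forecaster thought that staggered bond changes would make the path run in two stages.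

For the calculation, the level is B3LYP-D3(BJ)/def2-SVP in the gas phase and the energies are given in electronic energy, unless something else is named; a barrier is counted from the minimum at the reactant end of the path. Further, the bond orders are of Wiberg's kind, in the IAO basis.

The bonds to watch are C1-N9 and C1-O4. At 27% of the stretch of the path in which the bonds change the electronic energy at B3LYP-D3(BJ)/def2-SVP in the gas phase is 33.6 kcal/mol above the minimum at the reactant end of the path, with C1-N9 at 1.99 Å (bond order 0.24), C1-O4 at 1.54 Å (0.81).

Where does the transition state lie? The transition state comes at 44% of the stretch of the path in which the bonds change. On its position, the blind forecast that the transition state would be central holds: judged by how far the bond changes have come, the transition state is central.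

How high is the barrier? The calculation gives a 40.7 kcal/mol barrier in electronic energy above the minimum at the reactant end of the path at B3LYP-D3(BJ)/def2-SVP in the gas phase. Beside it stands a 40.8 kcal/mol barrier in electronic energy above the minimum at the reactant end of the path at ωB97M-V/def2-TZVP//B3LYP-D3(BJ)/def2-SVP in the gas phase. The blind forecast of 38.0 kcal/mol for the barrier in electronic energy above the minimum at the reactant end of the path at B3LYP-D3(BJ)/def2-SVP in the gas phase came out 2.7 kcal/mol too low.

Where along the stretch do the two bonds reach their midpoints? C1-N9 is half changed at 44% of the stretch of the path in which the bonds change, and C1-O4 is half changed at 49% of that stretch. Turning to the sequence, the blind forecast that C1-N9 would change before C1-O4 along the path stays open: the calculation does not settle it. The forecast that the path would run in two stages does not hold: along the path the bonds change in one stage.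

C1-N9 and C1-O4 come up once more. At 50% of the stretch of the path in which the bonds change the electronic energy at B3LYP-D3(BJ)/def2-SVP in the gas phase is 39.6 kcal/mol above the minimum at the reactant end of the path, with C1-N9 at 1.77 Å (bond order 0.62), C1-O4 at 1.76 Å (0.47). At 50% of that stretch the path is not yet at its end: the energy there lies 58.6 kcal/mol above the minimum at the product end of the path. The step carries a -19.0 kcal/mol reaction energy in electronic energy between the minima at the two ends of the path at B3LYP-D3(BJ)/def2-SVP in the gas phase.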